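The forecaster's first thought, on seeing the structures, was of the ester group on the ring and where it would go next. The step is drawn as `CO[C:4](=O)[C@:8]1(C)[CH:6]=[CH:9][CH:3]=[C:7]1OC>>CO[C:4](=O)[C@H:6]1[C:8](C)=[C:7](OC)[CH:3]=[CH:9]1`. The step drawn here, read from left to right, is a [1,5]-sigmatropic shift of an acyl group around a cyclopentadiene ring.

Read the drawing atom by atom. The ring has five members: C8, C6, C9, C3 and C7. In the reactant, C8 carries the methyl group and the ester carbon C4, and it is bonded to C6 on one side and to C7 on the other. C7 bears the methoxy group. C4-C8 breaks and C4-C6 forms, which leaves the ester on C6, and C6 carries a hydrogen in the product. The methyl group stays on C8. The double bonds move with the ester: C8-C7 rises to a double bond and so does C9-C3, while C6-C9 drops to a single bond and so does C3-C7.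

The forecaster reasoned that the migrating group would matter most. It argued that a carbonyl carbon should move around such a ring more easily than an alkyl carbon. It reasoned that the carbonyl group could accept electron density from the diene at the bridging transition state. The methyl on C8 and the methoxy on C7 were thought to push electron density into the ring, and that should help the ring donate into the migrating carbon. Both groups should lower the barrier somewhat, the forecaster concluded, and it guessed a figure on that reasoning.

The forecaster pictured C4 at the transition state as partly bonded to both C6 and C8. Both bonds should be clearly stretched beyond a normal single bond. It expected C4-C8 to be a little shorter than C4-C6 at that point. It judged the transition state to be central.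

How high is the climb, and what do the two bonds look like at the top? For the energies, unless something else is named, barriers are counted from the reactant at its lowest located minimum and given in electronic energy, in the gas phase, at ωB97M-V/def2-TZVP//B3LYP-D3(BJ)/def2-SVP. The two ends of the step are separated by a reaction energy of 0.9 kcal/mol in electronic energy between the reactant and the product, each at its lowest located minimum at ωB97M-V/def2-TZVP//B3LYP-D3(BJ)/def2-SVP in the gas phase. The way over carries a 33.0 kcal/mol barrier in electronic energy above the reactant at its lowest located minimum at ωB97M-V/def2-TZVP//B3LYP-D3(BJ)/def2-SVP in the gas phase. The blind forecast of 28.0 kcal/mol for the barrier in electronic energy above the reactant at its lowest located minimum at ωB97M-V/def2-TZVP//B3LYP-D3(BJ)/def2-SVP in the gas phase lies 5.0 kcal/mol under the calculated value.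

The top of the path is a genuine saddle point, with a single imaginary frequency of 617i cm-1. Now the bond to be broken, which begins as C4-C8 at 1.53 Å at the reactant end of the path. The calculation places C4-C8 at 1.83 Å at the transition state. The forecast of 2.10 Å for C4-C8 is 0.27 Å longer than the calculated value. On the other side of the ester carbon, the new bond comes in with C4-C6 at 1.80 Å. The forecast of 2.20 Å for C4-C6 is 0.40 Å longer than the calculated value. The path ends with C4-C6 at 1.52 Å at the product end of the path.

How far have the bonds come at the top? Charges are IAO charges and bond orders are Wiberg bond orders in the IAO basis, at B3LYP-D3(BJ)/def2-SVP. The two bonds at the ester carbon carry a bond order of 0.50 for C4-C6 at the transition state and a bond order of 0.47 for C4-C8. Around the ring, one pair of bonds has a bond order of 1.24 for C8-C7 and a bond order of 1.44 for C9-C3. The other pair has a bond order of 1.32 for C6-C9 and a bond order of 1.37 for C3-C7. C4-C6 has made 52% of its change in bond order, and C4-C8 has made 49% of its change in bond order. On average the two forming and breaking bonds stand at 51% of their change in bond order. On where the saddle point stands, the blind forecast that the transition state would be central holds: this is a central transition state.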